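`CC[C@:6](C[Si](C)(C)C)([C:10](=[O:3])[O-:8])[N+:4](=[O:5])[O-:2]`

Drawn in full, with C10-C6 as the one bond that has to break and no new bond to make between atoms that stand apart, the step is `CC[C@:6](C[Si](C)(C)C)([C:10](=[O:3])[O-:8])[N+:4](=[O:5])[O-:2]>>CC[C:6](C[Si](C)(C)C)=[N+:4]([O-:5])[O-:2].[C:10](=[O:3])=[O:8]`. The step drawn here, read from left to right, is a loss of carbon dioxide from a nitroacetate anion. Now read the atoms one by one, trusting the drawing alone.

On the left, C6 carries four groups: an ethyl group, a methylene joined to a trimethylsilyl group, N4 and C10. C10 carries O3 and O8 as well as C6, with a double bond drawn to O3 and the negative charge drawn on O8. N4 carries O5 and O2 as well as C6, with a double bond drawn to O5, the positive charge drawn on N4 and a negative charge on O2.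

On the right stand two species. One is C10 with O3 and O8, joined to nothing else. The other keeps C6, N4 and the groups on C6. C6-N4 rises to a double bond, O8-C10 rises to a double bond, and N4-O5 drops to a single bond. O5 and O2 both carry a negative charge as drawn on the right, and N4 keeps its positive charge. The ethyl group, the methylene and the trimethylsilyl group are drawn alike on both sides.

What the drawing leaves open is the energy, the place of the transition state, and the length of C10-C6 there. The setting, unless another is named: electronic energy, B3LYP-D3(BJ)/ma-def2-SVP (with p functions on hydrogen), a conductor-like polarizable continuum model of water, with a barrier measured from the minimum at the reactant end of the path; the geometries were optimised in that medium too. The charges are IAO charges and the bond orders are of Wiberg's kind, in the IAO basis.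

Look at C10-C6: what length and what energy belong to it near the start of the stretch? Once 6% of the stretch of the path in which the bonds change lies behind, the electronic energy at B3LYP-D3(BJ)/ma-def2-SVP (with p functions on hydrogen) in a conductor-like polarizable continuum model of water has come to 3.0 kcal/mol above the minimum at the reactant end of the path; C10-C6 measures 1.66 Å (bond order 0.78). The atoms to watch remain C10 and C6.

At what place does C10-C6 reach the midpoint of its change? C10-C6 reaches half of its change at 52% of the stretch of the path in which the bonds change. Along the path the bonds change in one stage.

Where does the transition state lie? The transition state is reached at 69% of the stretch of the path in which the bonds change.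

How high is the barrier at that point? The calculation gives a barrier of 12.1 kcal/mol in electronic energy above the minimum at the reactant end of the path at B3LYP-D3(BJ)/ma-def2-SVP (with p functions on hydrogen) in a conductor-like polarizable continuum model of water, and right beside it stands a barrier of 16.7 kcal/mol in electronic energy above the minimum at the reactant end of the path at ωB97M-V/def2-TZVP//B3LYP-D3(BJ)/ma-def2-SVP (with p functions on hydrogen) in a conductor-like polarizable continuum model of water.

How far has C10-C6 changed at the transition state? At the transition state the breaking bond stands at 73% of its change in bond order; under 40% counts as early and over 60% as late, so it is late; the per cent of the stretch measures something else, the place on the way.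

And what length and bond order does C10-C6 have there? Once 69% of the stretch of the path in which the bonds change lies behind, the electronic energy at B3LYP-D3(BJ)/ma-def2-SVP (with p functions on hydrogen) in a conductor-like polarizable continuum model of water has come to 12.1 kcal/mol above the minimum at the reactant end of the path; C10-C6 measures 2.28 Å (bond order 0.23).

The point at 69% of that stretch is not the path's end: its energy stands 6.1 kcal/mol above the minimum at the product end of the path. The calculation arrives at a reaction energy that comes to 6.0 kcal/mol in electronic energy between the minima at the two ends of the path at B3LYP-D3(BJ)/ma-def2-SVP (with p functions on hydrogen) in a conductor-like polarizable continuum model of water.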